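`[CoH:5]<-1(<-[C-]#[O+])(<-[P:3](C)(C)C)(<-[CH:6](Cn2nc(c3ccccc3c2=O)Cc2ccc(Cl)cc2)=[CH2:4]1)<-[C-:1]#[O+]`

The organic partner is the allyl group on the ring nitrogen of a phthalazinone that also carries a para-chlorobenzyl group; its alkene carbons C6 and C4 are held side-on by Co5, which also carries the hydride H5. The allyl phthalazinone cobalt hydride complex reacts as drawn: `[CoH:5]<-1(<-[C-]#[O+])(<-[P:3](C)(C)C)(<-[CH:6](Cn2nc(c3ccccc3c2=O)Cc2ccc(Cl)cc2)=[CH2:4]1)<-[C-:1]#[O+]>>[Co:5](<-[P:3](C)(C)C)([C@H:6]([CH3:4])Cn1c(c2ccccc2c(Cc2ccc(Cl)cc2)n1)=O)(<-[C-:1]#[O+])<-[C-]#[O+]`. The drawing shows an insertion of an alkene into a cobalt-hydrogen bond that gives the branched alkyl. The ligands on Co5 at the start include trimethylphosphine and two carbon monoxide ligands. C4-H5 forms, and Co5-H5 and Co5-C4 pass into an agostic contact. The origin of both geometries and energies is a neural network potential named OrbMol v2; OrbMol v2 was fitted to ωB97M-V/def2-TZVPD, and a small network trained at this level on like steps corrected both geometries and energies. All three points were treated with paired spins, as a singlet.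

The forecaster was given the drawing, the kind of step, the method and a note on the starting form, and no number. The forecaster read the start as a saturated cobalt hydride and reasoned that insertion removed one donor and left an electron-short alkyl, so it judged the step uphill even though a carbon-hydrogen bond was gained. It expected a weak agostic contact from the new methyl group, or a loose contact from the pendant ring nitrogen or carbonyl oxygen, to soften that loss, and it saw little extra help in a secondary alkyl at C6 crowded by its heterocyclic arm and sitting beside the phosphine. For the barrier, it reasoned that the alkene first had to turn until C4 lay in the plane of the cobalt-hydrogen bond, at a real cost as back-donation from the metal was partly lost. It then judged the shift of hydrogen to C4 easy, as H5 moved with a nondirectional orbital, and it weighed some added strain from P3 against a hydride made more mobile by the donation of that phosphine. Since the step ran uphill, it expected a somewhat late saddle point resembling an agostic alkyl. It reasoned that the metal kept contact with the migrating hydrogen, which stretched Co5-H5 only a little, and that C4-H5 was already short yet far longer than a finished bond.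

The calculation gives the following answer. Barriers are counted from the starting minimum, as gas-phase electronic energy. It locates a saddle point 14.4 kcal/mol above the start. The barrier is that of a single starting conformer. The forecast of 14.0 kcal/mol for the barrier ended up 0.4 kcal/mol too low. The end lies 4.6 kcal/mol above the start, which leaves a return barrier of 9.8 kcal/mol. On the end minus the start the forecaster gave 6.0 kcal/mol, which is 1.4 kcal/mol too high.

How far has the hydrogen travelled? At the top of the barrier C4-H5 is 1.61 Å, in the final form 1.16 Å. For C4-H5 at the saddle the forecast was 1.60 Å, 0.01 Å too short. What of the hold of the metal on that hydrogen? Co5-H5 comes to 1.49 Å at the top of the barrier, against 1.47 Å in the starting form and 1.75 Å in the final form. For Co5-H5 in the transition structure the guess stood at 1.54 Å, 0.05 Å too long. And what of the carbon that receives it? In the starting form Co5-C4 is 2.03 Å, at the top of the barrier 2.07 Å, in the final form 2.20 Å. C6-C4 is 1.40 Å in the starting form, 1.42 Å at the top of the barrier and 1.50 Å in the final form. How does the alkene stand on the metal? The alkene starts turned across the bond from Co5 to H5 and has not fully lined up at the transition state. At the top of the barrier the angle C6-Co5-H5 comes to 83°. At the top of the barrier Co5-C6 is 2.04 Å, in the final form 1.95 Å. How do the remaining ligands respond? Co5-P3 is 2.16 Å in the starting form, 2.21 Å at the top of the barrier and 2.22 Å in the final form. Co5-C1 passes from 1.81 Å in the starting form to 1.77 Å at the top of the barrier and to 1.76 Å in the final form. On Co5, P3 starts beside H5, and at the end it still stands beside H5. What does the drawing of the end leave out? At the end H5 and C4 are held by Co5 in an agostic contact that is not drawn.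

A complete exam answer closes with its limits. One arrangement of the ligands was computed. No other reactive group of the molecule was examined. Zero-point energy is left out of the electronic energies, and a hydrogen moves in this step. Which carbon ends on cobalt was set by the drawing and not found by the calculation.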